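The question: in the step `O=c1o[cH:2][cH:6][cH:5][c:7]1C(F)(F)F.c1coc([C:3]#[CH:4])n1>>O=C1O[C@@H:2]2[CH:6]=[CH:5][C@@:7]1(C(F)(F)F)[C:3](c1ncco1)=[CH:4]2`, which bonds have to be made and broken, and what does the barrier of that step come to? The step drawn here, read from left to right, is a Diels-Alder reaction of a 2-pyrone with an alkyne. Two bonds have to be made, C7-C3 and C2-C4, and no bond breaks. The other changes are changes of bond order: C7-C5 drops to a single bond, C6-C2 drops to a single bond, C5-C6 rises to a double bond, and the triple bond C3-C4 drops to a double bond.

The pyrone is a six-membered ring of the ring oxygen, the carbonyl carbon and the four carbons C2, C6, C5 and C7. C2 is bonded to the ring oxygen and bears one hydrogen. C6 and C5 each bear one hydrogen. C7 is bonded to the carbonyl carbon and bears the trifluoromethyl group. In the alkyne, C4 is the terminal carbon and bears one hydrogen, while C3 is bonded to the oxazole carbon that stands between the oxygen and the nitrogen of that ring. The new bonds join the two molecules as drawn: C3, the carbon with the oxazole ring, bonds to C7, the carbon with the trifluoromethyl group, and C4 bonds to C2, the carbon beside the ring oxygen.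

The product is a bicyclic lactone with a new six-membered carbocycle made of C2, C6, C5, C7, C3 and C4. C2 and C7 are its bridgeheads, and three bridges link them: the carbonyl carbon with the ring oxygen, C6 with C5, and C3 with C4. C7 now bears four carbon neighbours, and C2 bears its hydrogen, the ring oxygen, C6 and C4.

Gas phase, electronic energies, barriers from the separated molecules; the geometries come from B3LYP-D3(BJ)/def2-SVP. This step's barrier reads 16.3 kcal/mol at B3LYP-D3(BJ)/def2-SVP and 20.7 kcal/mol at B3LYP-D3(BJ)/def2-TZVP, a move by +4.4 kcal/mol. Its class, 77 steps computed alike, has a median of +3.7 kcal/mol for that change, with eight of ten from +3.1 kcal/mol to +4.6 kcal/mol: this step lies inside that span. What to allow for on a next step of this class computed alike: 0.9 kcal/mol around the barrier at B3LYP-D3(BJ)/def2-SVP with the class's median added, as in eight of ten or more of these steps. This step's own sum, 20.0 kcal/mol, misses its barrier at B3LYP-D3(BJ)/def2-TZVP by 0.7 kcal/mol: within the allowance; without the median added the miss is 4.4 kcal/mol; this step is itself among the 77 steps counted.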